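What barrier does the step `C[C:8]1=[C:7](c2ncco2)[CH2:6][C:2](=[O:9])[CH2:5]1>>C[C:8]([C:7](c1ncco1)=[CH2:6])=[CH2:5].[C-:2]#[O+:9]` have, how far does it move between two kinds of calculation, and what is to be allowed for on a next step of its class?

The bonds to break are C6-C2 and C5-C2. C6-C7 and C8-C5 each rise to a double bond, C2-O9 rises to a triple bond, and C7-C8 drops to a single bond. As drawn, from left to right, this step is a cheletropic loss of carbon monoxide from a cyclic ketone to a diene.

The reactant `C[C:8]1=[C:7](c2ncco2)[CH2:6][C:2](=[O:9])[CH2:5]1` is a ketone in a five-membered carbocycle. C2 carries O9 and is bonded to two methylene carbons, C6 and C5. C6 is bonded to C7, C5 is bonded to C8, and C7 and C8 share the double bond of the ring. The carbonyl carbon therefore stands across the ring from that double bond, with one methylene group on each side of it. C7 bears an oxazole ring, joined through the ring carbon that lies between its nitrogen and its oxygen. C8 bears a methyl group. Each methylene carbon carries two hydrogens, and none of these hydrogens moves in this step. The bonds of the methyl group and of the oxazole ring stand outside the list of bonds that change.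

Two species leave the step. One is carbon monoxide `[C-:2]#[O+:9]`, which holds C2 and O9. The other is the diene `[CH2:5]=[C:8](C)[C:7](=[CH2:6])c1ncco1`, an open chain whose new double bonds end in methylene groups at C5 and C6, with the oxazole ring still on C7 and the methyl group still on C8.

On geometries from B3LYP-D3(BJ)/def2-SVP throughout: electronic energies in the gas phase, with barriers from the reactant at its lowest located minimum. This step's barrier is 56.8 kcal/mol at B3LYP-D3(BJ)/def2-SVP and 53.2 kcal/mol at B3LYP-D3(BJ)/def2-TZVP: it moves by -3.6 kcal/mol. Over 378 steps of the class, computed alike, that change has a median of -3.5 kcal/mol; its middle eight tenths run from -4.0 kcal/mol to -2.7 kcal/mol: this step lies inside that span. In eight of ten or more of these steps the class's median, added to the barrier at B3LYP-D3(BJ)/def2-SVP, gave the barrier at B3LYP-D3(BJ)/def2-TZVP to within 0.8 kcal/mol: on a next step of the class computed alike allow for that much. Tried on this step: 53.3 kcal/mol expected, 53.2 kcal/mol found at B3LYP-D3(BJ)/def2-TZVP: off by 0.1 kcal/mol, inside the allowance.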